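`C[c:4]1[n:9][n:3][cH:1][n:2][n:6]1.[CH:8]#[CH:11]>>C[C@@:4]12[N:9]=[N:3][C@@H:1]([N:2]=[N:6]1)[CH:11]=[CH:8]2`

`C[c:4]1[n:9][n:3][cH:1][n:2][n:6]1.c1cncc([C:11]#[CH:8])c1>>C[C@@:4]12[N:9]=[N:3][C@@H:1]([N:2]=[N:6]1)[C:11](c1cccnc1)=[CH:8]2`

One class holds both reactions shown: taken from left to right as drawn, either one is a Diels-Alder reaction of an azine with an alkyne.

Both the hydrogen member and the 3-pyridyl member start from the same six-membered ring of four nitrogens and two carbons. Around that ring the atoms run C4, N9, N3, C1, N2, N6, with a methyl group on C4 and a hydrogen on C1. The second molecule on the left-hand side is an alkyne, with its triple bond between C8 and C11. In the hydrogen member, C8 and C11 each carry a hydrogen. In the 3-pyridyl member, C8 carries a hydrogen and C11 carries the 3-pyridyl group.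

The right-hand side of each reaction is a single bicyclic molecule. C1 and C4 are its bridgeheads, joined by three bridges of two atoms each: N3 and N9, N2 and N6, C11 and C8. Two bonds form, C4-C8 and C1-C11, and no link between two atoms is gone. C8-C11, triple on the left-hand side, is a double bond on the right-hand side. N6-N2 and N9-N3 each rise to a double bond. C4-N6, C4-N9, N2-C1 and N3-C1 each drop to a single bond.

The group on C11 is the one change between the members. On the left-hand side it sits on an alkyne carbon, an atom whose bonds change. On the right-hand side it sits on the same atom, C11, which is bonded to C1 through a new bond and to C8 through the double bond.

Right-hand side less left-hand side, taken between the separate, relaxed molecules of the two sides: that is either member's reaction energy; the four reaction energies are electronic energies, computed at B3LYP-D3(BJ)/def2-SVP; lower means more negative or less positive, and a lower member is named only where the two differ by more than 1.0 kcal/mol; the four numbers rest on the structures optimised in the gas phase. For the reaction energy in the gas phase the calculation returns -41.8 kcal/mol for the hydrogen member and -39.6 kcal/mol for the 3-pyridyl member, so that the hydrogen member lies 2.2 kcal/mol lower. Taken in a conductor-like polarizable continuum model of toluene, the reaction energy is -39.5 kcal/mol in the hydrogen member's case and -37.9 kcal/mol in the 3-pyridyl member's; the two differ by 1.6 kcal/mol, with the hydrogen member the lower. On paper, the 3-pyridyl member's reaction forwards and the hydrogen member's backwards add up to an exchange, whose energy is the 3-pyridyl member's reaction energy less the hydrogen member's. The shifts from the gas phase to the conductor-like model of toluene are +2.3 kcal/mol (the hydrogen member) and +1.7 kcal/mol (the 3-pyridyl member); the difference reads +2.2 kcal/mol in the gas phase and +1.6 kcal/mol in the conductor-like model of toluene and so changes by 0.6 kcal/mol. The count for this class covers 100 pairs built from 84 reactions: the median shift of a reaction energy is 1.9 kcal/mol in size, the median change of a difference 0.2 kcal/mol; eight in ten differences change by 0.4 kcal/mol or less; a lower member can be named in the gas phase in 82 pairs: in the conductor-like model of toluene the same member is lower in 78, the other in none, and the call is too close in 4; the pairs counted for the class include this pair. Given a further pair from this class, the difference in the gas phase serves as the estimate in the conductor-like model of toluene, to within 0.4 kcal/mol eight times out of ten; the lower member stays the lower in 78 of 82 pairs that can be ranked; a difference changes by 0.2 kcal/mol in the median, a reaction energy on its own shifts by 1.9 kcal/mol: at least twice as much; the 0.4 kcal/mol reflects how the differences scatter, not how accurate the continuum model is. This pair: a change of 0.6 kcal/mol in the difference, outside the 0.4 kcal/mol that covers eight pairs in ten; and the hydrogen member keeps the lower reaction energy from the gas phase to the conductor-like model of toluene.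

How often such an estimate holds was counted on some computed cases of the class; for further cases it may hold less often.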